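`C[S@:6](=O)[O:4][CH2:1][C:2](C1OCCO1)=[CH2:3]`

I start with the ring. At the saddle point the reacting atoms form a ring of five atoms: C1, C2, C3, O4 and S6. The step as drawn is `C[S@:6](=O)[O:4][CH2:1][C:2](C1OCCO1)=[CH2:3]>>C[S@@:6](=O)([CH2:3][C:2](C1OCCO1)=[CH2:1])=[O:4]`. The step drawn here, read from left to right, is a [2,3] rearrangement of an allyl sulfinate to an allyl sulfone.

Now the bonds. C3-S6 forms and C1-O4 breaks. C3-C2 drops to a single bond. C2-C1 rises to a double bond. O4-S6 rises to a double bond. The sulfur keeps its methyl group and its other oxygen. The ring with two oxygens on C2 takes part in none of these changes.

I fix the structures next. The saddle point and the minima on both sides were optimised at B3LYP-D3(BJ)/def2-SVP. Every other level here is a single point on those structures. So I have three questions. How high is the barrier? What is the reaction energy? How far do these two numbers differ from level to level?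

I settle the convention. The level is B3LYP-D3(BJ)/def2-SVP in the gas phase and the energies are given in electronic energy, unless something else is named; a barrier is counted from the reactant at its lowest located minimum.

The geometry's own level comes first. The calculation gives a barrier of 34.4 kcal/mol at B3LYP-D3(BJ)/def2-SVP in the gas phase, in electronic energy, above the reactant at its lowest located minimum. For the step from end to end I have a 1.9 kcal/mol reaction energy at B3LYP-D3(BJ)/def2-SVP in the gas phase, in electronic energy, between the reactant and the product, each at its lowest located minimum.

Next I take away the dispersion term and keep the basis set, which brings me to B3LYP/def2-SVP. On the same geometries I find a barrier of 36.3 kcal/mol at B3LYP/def2-SVP//B3LYP-D3(BJ)/def2-SVP in the gas phase, in electronic energy, above the reactant at its lowest located minimum. Beside it stands a 3.6 kcal/mol reaction energy at B3LYP/def2-SVP//B3LYP-D3(BJ)/def2-SVP in the gas phase, in electronic energy, between the reactant and the product, each at its lowest located minimum. At B3LYP-D3(BJ)/def2-SVP, in electronic energy, the D3(BJ) dispersion term lowers the barrier, counted from the reactant at its lowest located minimum, by 1.9 kcal/mol.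

Now the basis set changes, to B3LYP/6-31G(d). Here I read a barrier of 35.1 kcal/mol at B3LYP/6-31G(d)//B3LYP-D3(BJ)/def2-SVP in the gas phase, in electronic energy, above the reactant at its lowest located minimum. The two ends of the step are separated by a -0.2 kcal/mol reaction energy at B3LYP/6-31G(d)//B3LYP-D3(BJ)/def2-SVP in the gas phase, in electronic energy, between the reactant and the product, each at its lowest located minimum. In electronic energy in the gas phase, the change from B3LYP-D3(BJ)/def2-SVP to B3LYP/6-31G(d)//B3LYP-D3(BJ)/def2-SVP moves the barrier, counted from the reactant at its lowest located minimum, by 0.7 kcal/mol, which counts as about the same.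

Then another functional, with another basis set: M06-2X/6-311+G(d,p). These structures now have a barrier of 40.7 kcal/mol at M06-2X/6-311+G(d,p)//B3LYP-D3(BJ)/def2-SVP in the gas phase, in electronic energy, above the reactant at its lowest located minimum. Alongside it I note a -1.4 kcal/mol reaction energy at M06-2X/6-311+G(d,p)//B3LYP-D3(BJ)/def2-SVP in the gas phase, in electronic energy, between the reactant and the product, each at its lowest located minimum. In electronic energy in the gas phase, the change from B3LYP-D3(BJ)/def2-SVP to M06-2X/6-311+G(d,p)//B3LYP-D3(BJ)/def2-SVP raises the barrier, counted from the reactant at its lowest located minimum, by 6.3 kcal/mol.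

One level remains: ωB97X-D/def2-SVP. I get a barrier of 41.3 kcal/mol at ωB97X-D/def2-SVP//B3LYP-D3(BJ)/def2-SVP in the gas phase, in electronic energy, above the reactant at its lowest located minimum. The step carries a 0.0 kcal/mol reaction energy at ωB97X-D/def2-SVP//B3LYP-D3(BJ)/def2-SVP in the gas phase, in electronic energy, between the reactant and the product, each at its lowest located minimum. In electronic energy in the gas phase, the change from B3LYP-D3(BJ)/def2-SVP to ωB97X-D/def2-SVP//B3LYP-D3(BJ)/def2-SVP raises the barrier, counted from the reactant at its lowest located minimum, by 6.9 kcal/mol. Outside that comparison, ωB97M-V/def2-TZVP, which benchmarks usually find more accurate, gives this step a barrier of 35.7 kcal/mol and a reaction energy of -13.0 kcal/mol on the same geometries.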